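The opening thought on seeing the drawn step goes to the quaternary ring carbon and the ester group on it: `COC(=O)O[C:5]1=[CH:4][C@:3](C)([C:8](=O)OC)[CH:7]=[CH:9]1>>COC(=O)O[C:5]1=[CH:9][CH:7]=[C:3](C)[C@H:4]1[C:8](=O)OC`. The ring of the reactant has five carbon atoms. In the reactant the ester carbon C8 sits on C3, which also carries the methyl group, and C3 stands between the two ring double bonds C4-C5 and C9-C7. A carbonate oxygen sits on C5. In the product C8 sits on C4, which keeps its hydrogen and has become tetrahedral, while C3 keeps the methyl group. Reading the two drawings against each other, C8-C3 breaks and C8-C4 forms. C3-C7 and C5-C9 rise to double bonds, and C4-C5 and C9-C7 drop to single bonds. The step drawn here, read from left to right, is a [1,5]-sigmatropic shift of an acyl group around a cyclopentadiene ring.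

The forecaster pictured a single concerted step with no intermediate. From the structures alone one would expect C8 to bridge C3 and C4 in the transition state. The forecaster reasoned that C8 should migrate readily because a carbonyl carbon could accept electron density from the ring carbons in the transition state. It thought that the methyl group on C3 should make that carbon give up the ester group more willingly. It expected the carbonate oxygen on C5 to lower the barrier somewhat. The forecaster judged the height of the barrier with these two aids in mind. The forecaster expected the product to be the more stable side because its diene would be conjugated, a mistaken reason, since the reactant's diene is conjugated too. It expected the step to release energy, and it reasoned that this release would pull the saddle point toward the reactant side. It assumed that a concerted shift would keep the two partial bonds close in length. It expected C8-C3 to be clearly stretched and C8-C4 to be slightly longer still. The forecaster concluded that the transition state should be central.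

What the calculation gives can now be taken item by item. Energies come before geometry. The level is ωB97X-D/def2-SVP//B3LYP-D3(BJ)/def2-SVP in the gas phase and the energies are given in electronic energy, unless something else is named; a barrier is counted from the reactant at its lowest located minimum. The two ends of the step are separated by a reaction energy of -4.1 kcal/mol in electronic energy between the separate, relaxed molecules of the two sides at ωB97X-D/def2-SVP//B3LYP-D3(BJ)/def2-SVP in the gas phase. The calculation gives a barrier in electronic energy above the reactant at its lowest located minimum at ωB97X-D/def2-SVP//B3LYP-D3(BJ)/def2-SVP in the gas phase that comes to 30.0 kcal/mol. The blind forecast of 26.0 kcal/mol for the barrier in electronic energy above the reactant at its lowest located minimum at ωB97X-D/def2-SVP//B3LYP-D3(BJ)/def2-SVP in the gas phase lies 4.0 kcal/mol under the calculated value.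

Geometry is the next question, and the bond that breaks is the one to begin with. The path opens with C8-C3 measuring 1.53 Å at the reactant end of the path. The optimised structure of the saddle point has C8-C3 measuring 1.87 Å at the transition state. The forecast of 2.10 Å for C8-C3 is 0.23 Å longer than the calculated value. The new bond is best traced from the other end of the path, which has C8-C4 measuring 1.52 Å at the product end of the path. The optimised saddle point has C8-C4 measuring 1.85 Å at the transition state. As to this bond, the forecast of 2.20 Å for C8-C4 is 0.35 Å longer than the calculated value. C8-C4 at the transition state, 1.85 Å, and C8-C3, 1.87 Å, are about the same.

Bond orders and charges give a second view of the same structures. By bond order is meant the Wiberg bond order in the IAO basis, by charge the IAO charge, at B3LYP-D3(BJ)/def2-SVP. The calculation has C8-C3 with a bond order of 0.45 at the transition state and C8-C4 with a bond order of 0.45. Of the ring bonds, it has C3-C7 with a bond order of 1.30 and C5-C9 with a bond order of 1.37. Beside them stand C4-C5 with a bond order of 1.31 and C9-C7 with a bond order of 1.47. The migrating carbon shows a charge of 0.52 e on C8 at the reactant end of the path and a charge of 0.51 e on C8 at the transition state. The carbon it leaves shows a charge of -0.01 e on C3 at the reactant end of the path and a charge of 0.01 e on C3 at the transition state. The carbon it joins shows a charge of -0.21 e on C4 at the reactant end of the path and a charge of -0.19 e on C4 at the transition state.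

How far have the two bonds come at the transition state? C8-C3 stands at 52% of its change in bond order, and C8-C4 stands at 47% of its change in bond order. On average the two forming and breaking bonds stand at 50% of their change in bond order. The blind forecast that the transition state would be central holds: this is a central transition state.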